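Start with what sits on the sulfur in `C[S@@:1](=[N:6]C(=O)c1ccoc1)[CH:8]1CCC[CH2:5]1`. S1 carries a methyl group, N6 through a double bond, and C8. N6 in turn bears a carbonyl group, and that carbonyl is joined to a furan ring. C8 belongs to a cyclopentyl ring, and its ring neighbour C5 carries H5, the hydrogen you should watch. Now read the whole step as drawn: `C[S@@:1](=[N:6]C(=O)c1ccoc1)[CH:8]1CCC[CH2:5]1>>C[S:1][NH:6]C(=O)c1ccoc1.C1C[CH:8]=[CH:5]C1`. As drawn, from left to right, this step is a syn elimination of a sulfilimine over five centres, the nitrogen taking the beta hydrogen, giving an alkene and a sulfenamide.

Compare the two sides and you can name the changes yourself. H5-C5 breaks, H5-N6 forms and C8-S1 breaks. C5-C8 rises to a double bond, which gives the ring alkene `C1=CCCC1`. S1 keeps its methyl group and stays bonded to N6 in the sulfenamide `CSNC(=O)c1ccoc1`, with S1-N6 dropping from a double to a single bond.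

From these structures the forecaster reasoned that the carbonyl group would pull electron density off N6 and make it a weaker base. That should slow the transfer of H5 somewhat. The forecaster argued that the ring would keep H5 within reach of N6 at a low geometric cost. It judged the height of the barrier from these two influences. C8-S1 should be the weaker bond, so it should change earlier than H5-C5. The forecaster expected a central transition state, with the breaking and forming bonds all partly advanced. It expected one continuous stage through one saddle.

Now you can follow the path itself, starting from the reactant end. For all that comes, the level is B3LYP-D3(BJ)/def2-SVP in the gas phase, the energies are given in electronic energy and a barrier is counted from the minimum at the reactant end of the path, unless something else is named. Bond orders are Wiberg bond orders in the IAO basis. Keep your eye on H5-N6, H5-C5 and C8-S1: at 24% of the stretch of the path in which the bonds change, the electronic energy at B3LYP-D3(BJ)/def2-SVP in the gas phase is 13.2 kcal/mol above the minimum at the reactant end of the path, with H5-N6 at 1.90 Å (bond order 0.08), H5-C5 at 1.11 Å (0.85), C8-S1 at 2.21 Å (0.67).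

Where does the transition state lie? The transition state lies at 62% of the stretch of the path in which the bonds change. The blind forecast that the transition state would be central holds: early or late is judged here by the bond orders: on average the three forming and breaking bonds have come 48% of their way at the transition state (early under 40%, late over 60%), which makes it central; the place on the way, in per cent of the stretch, is a second measure.

How do H5-C5 and H5-N6 move along the path? Along the path H5-C5 and H5-N6 change together. The blind forecast that C8-S1 would change before H5-C5 along the path has the numbers leaning in its favour: early on the path they put C8-S1 ahead, though not by enough on every measure for a firm call.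

How high is the transition state? The calculation gives a 32.2 kcal/mol barrier above the minimum at the reactant end of the path, in electronic energy at ωB97M-V/def2-TZVP//B3LYP-D3(BJ)/def2-SVP in the gas phase. Beside it stands a 21.7 kcal/mol barrier above the minimum at the reactant end of the path, in electronic energy at B3LYP-D3(BJ)/def2-SVP in the gas phase. The blind forecast of 26.0 kcal/mol for the barrier in electronic energy above the minimum at the reactant end of the path at B3LYP-D3(BJ)/def2-SVP in the gas phase turned out 4.3 kcal/mol too high.

How many stages do you count? The blind forecast that the path would run in one stage holds: the path runs in one stage.

Now turn to H5-N6, H5-C5 and C8-S1 once more: at 96% of the stretch of the path in which the bonds change, the electronic energy at B3LYP-D3(BJ)/def2-SVP in the gas phase is 4.0 kcal/mol above the minimum at the reactant end of the path, with H5-N6 at 1.03 Å (bond order 0.84), H5-C5 at 1.99 Å (0.05), C8-S1 at 2.71 Å (0.08). At 96% of that stretch the path is not yet at its end: the energy there lies 13.3 kcal/mol above the minimum at the product end of the path. For the whole step, the calculation finds a reaction energy of -9.3 kcal/mol between the minima at the two ends of the path, in electronic energy at B3LYP-D3(BJ)/def2-SVP in the gas phase.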